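Here is the step: `[Au+:1]<-1(<-[C:7](#[C:2]1C)c1cc(cc(c1[NH2:3])C1CCN(C(=O)C2CC2)[N:6]=1)OC)<-[C:5]1N(c2c(cccc2C)C)C=CN1c1c(cccc1C)C>>[Au:1]([C:7]1c2c(c(C3=[N:6]N(CC3)C(=O)C3CC3)cc(OC)c2)[NH2+:3][C:2]=1C)<-[C:5]1N(C=CN1c1c(C)cccc1C)c1c(C)cccc1C`. The energies and structures were taken from OrbMol v2, which is a neural network potential. Start at the far end of the drawing, with the cyclopropane ring. Its carbonyl group sits on a nitrogen of a dihydropyrazole ring, and the other nitrogen of that ring, N6, is doubly bonded to the carbon joined to a benzene ring. Across the benzene ring from N3 sits a methoxy group. The amino nitrogen N3 holds H3 and lies between the dihydropyrazole and the alkyne C7-C2. C7 is joined to the benzene ring, and C2 carries a methyl group. From the alkyne we reach gold. An arrow in the drawing shows a ligand atom that lends electrons to the metal, and neighbouring carbons with arrows are held side-on as one unit. At the start Au1 bears a dixylyl imidazolylidene carbene. What happens here is the closure of a five-membered ring by a neighbouring heteroatom on a gold-bound alkyne. As the drawing has it, C2-N3 forms while Au1-C2 breaks. The system is a singly charged cation, taken without a counterion.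

The drawing leaves some things open. How far does gold slip along the alkyne toward C7? How far from C2 is N3 at the top? Does H3 stay by N6 along the way? And what does the step cost?

Take the metal first. Au1-C2 is 2.24 Å at the outset, 2.70 Å at the top and 3.07 Å at the finish. At the top Au1-C7 comes to 2.08 Å; it is 2.24 Å at the outset and 2.04 Å at the finish. The angle Au1-C7-C2 is 74° at the outset, 105° at the top and 130° at the finish. At the top the angle C5-Au1-C7 is 173°, at the finish 175°. Now turn to the atoms of the new ring. At the top C2-N3 is 2.29 Å, at the finish 1.51 Å. C7-C2 passes from 1.23 Å through 1.26 Å at the top to 1.34 Å. Last comes the amino hydrogen. H3···N6 is 1.9 Å at the outset, 2.1 Å at the top and 2.5 Å at the finish.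

Now the energies. OrbMol v2 approximates ωB97M-V/def2-TZVPD; a small network taught at this level on like steps corrected the electronic energies. The electronic energies hold no zero-point energy. Numbers mean gas-phase electronic energy, counted from the starting form. The step climbs a 12.2 kcal/mol barrier. The barrier is that of a single initial conformer. The second minimum sits 13.5 kcal/mol below the first.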